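`CCc1ccccc1-[c:8]1[n:4][n:9][n:7](C)[n:6]1`

Start with the drawing. The five-membered ring holds one carbon and four nitrogens. Going round it, I read C8, N4, N9, N7, N6 and back to C8. C8 carries a benzene ring, and that benzene ring has an ethyl group on the carbon next to the point of attachment. N7 carries a methyl group. N4, N9 and N6 carry no substituent.

Now the step itself: `CCc1ccccc1-[c:8]1[n:4][n:9][n:7](C)[n:6]1>>CCc1ccccc1[C:8]#[N+:6][N-:7]C.[N:4]#[N:9]`. As drawn, from left to right, this step is a loss of dinitrogen from a 2,5-disubstituted tetrazole to a nitrile imine.

What has to change? I compare the two sides atom by atom. The left-hand side is one molecule and the right-hand side is two. C8-N4 breaks. N7-N9 breaks. Each of N4 and N9 loses one ring neighbour. The pair N4 and N9 stands alone on the right, and N9-N4 is drawn there as a triple bond. C8 keeps its aryl group. N7 keeps its methyl group. N6 stays between C8 and N7. C8-N6 is drawn as a triple bond on the right. N6 bears the plus charge there and N7 the minus charge. The ethyl group and the benzene ring are drawn alike on both sides.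

I fix my conventions. Unless something else is named, an energy here is an electronic energy at B3LYP-D3(BJ)/def2-SVP in the gas phase, and a barrier is counted from the minimum at the reactant end of the path. Bond orders are Wiberg bond orders in the IAO basis. The path runs in one stage.

On to the path. I keep my eyes on C8-N4 and N7-N9. At 2% of the stretch of the path in which the bonds change the electronic energy at B3LYP-D3(BJ)/def2-SVP in the gas phase is 8.6 kcal/mol above the minimum at the reactant end of the path, with C8-N4 at 1.38 Å (bond order 1.26), N7-N9 at 1.42 Å (1.18).

Where does the transition state lie? The transition state lies at 54% of the stretch of the path in which the bonds change.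

How high does it stand? The calculation gives it a 42.4 kcal/mol barrier in electronic energy above the minimum at the reactant end of the path at B3LYP-D3(BJ)/def2-SVP in the gas phase. Beside it stands a 49.6 kcal/mol barrier in electronic energy above the minimum at the reactant end of the path at ωB97M-V/def2-TZVP//B3LYP-D3(BJ)/def2-SVP in the gas phase.

What do C8-N4 and N7-N9 look like at the top? At 54% of the stretch of the path in which the bonds change the electronic energy at B3LYP-D3(BJ)/def2-SVP in the gas phase is 42.4 kcal/mol above the minimum at the reactant end of the path, with C8-N4 at 1.82 Å (bond order 0.52), N7-N9 at 2.12 Å (0.35).

And how far have the two breaking bonds come by bond order at that point? The two breaking bonds have made 67% of their change in bond order at the transition state, on average: by that measure (under 40% early, over 60% late) it is late; where it lies on the way, in per cent of the stretch, is another measure.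

On the other side of the transition state I read C8-N4 and N7-N9 once more. At 98% of the stretch of the path in which the bonds change the electronic energy at B3LYP-D3(BJ)/def2-SVP in the gas phase is 29.5 kcal/mol above the minimum at the reactant end of the path, with C8-N4 at 2.42 Å (bond order 0.08), N7-N9 at 2.54 Å (0.08). The point at 98% of that stretch is not the path's end: its energy stands 7.1 kcal/mol above the minimum at the product end of the path. The calculation gives a 22.4 kcal/mol reaction energy in electronic energy between the minima at the two ends of the path at B3LYP-D3(BJ)/def2-SVP in the gas phase.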